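Let us start at the board with the propyl member as drawn: `Cl[C:1]1=[CH:6]C[CH:7]=[CH:5]1.CCC[CH:3]=[O:4]>>CCC[C@H:3]1[C@@H:7]2C[C@@H:6]([C:1](Cl)=[CH:5]2)[O:4]1`. The ring `Cl[C:1]1=[CH:6]C[CH:7]=[CH:5]1` carries chlorine on C1, and C1 sits next to C6, one of the two ring carbons that gain a bond. The other one is C7, and C5 links it to C1. The aldehyde `CCC[CH:3]=[O:4]` brings C3 and O4, and its propyl chain stands on C3. Two bonds form: C7-C3 and C6-O4. As drawn, C3-O4 drops to a single bond, C7-C5 drops to a single bond, C1-C6 drops to a single bond, and C5-C1 rises to a double bond.

Now we change one thing. In the partner `CC(=O)OC[CH:3]=[O:4]` the propyl chain gives way to the acetoxymethyl group on the same atom C3, an atom that gains a bond. Its ester oxygen stands one carbon away from C3. The ring and the chlorine stay as they were: `Cl[C:1]1=[CH:6]C[CH:7]=[CH:5]1.CC(=O)OC[CH:3]=[O:4]>>CC(=O)OC[C@H:3]1[C@@H:7]2C[C@@H:6]([C:1](Cl)=[CH:5]2)[O:4]1`.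

What would one expect from the structures alone? The forecaster reasoned that the barrier should depend on how electron-poor C3 is. It reasoned that a propyl chain would push density mildly toward C3 and make it a slightly worse acceptor. The forecaster argued that the ester oxygen would pull density away inductively and make C3 more electrophilic. The forecaster expected the acetoxymethyl member to have the lower barrier, and it guessed how wide the gap would be.

Unless something else is named, barriers are counted from the separated molecules and given in electronic energy, in the gas phase, at ωB97M-V/def2-TZVP//B3LYP-D3(BJ)/def2-SVP. The blind forecast that the acetoxymethyl member would have the lower barrier holds: the barrier in electronic energy above the separated molecules at ωB97M-V/def2-TZVP//B3LYP-D3(BJ)/def2-SVP in the gas phase for the propyl member, 22.9 kcal/mol, is higher than that for the acetoxymethyl member, 19.6 kcal/mol. On the size of the gap, the blind forecast of 2.0 kcal/mol for the gap by which the acetoxymethyl member would lie below the other, both barriers taken in electronic energy above the separated molecules at ωB97M-V/def2-TZVP//B3LYP-D3(BJ)/def2-SVP in the gas phase, came out 1.3 kcal/mol too small, which counts as a hit. From one member to the other, the barrier in electronic energy above the separated molecules at ωB97M-V/def2-TZVP//B3LYP-D3(BJ)/def2-SVP in the gas phase of the propyl member lies 3.3 kcal/mol above that of the acetoxymethyl member.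

The group stands on C3. We look at the two transition states now, with the new bond C7-C3 as our opening question, then C6-O4, and then the charges on the reacting atoms. The bond orders are of Wiberg's kind, in the IAO basis and the charges are IAO charges, at B3LYP-D3(BJ)/def2-SVP. Side by side, the two members are about the same in the C7-C3 distance, the C6-O4 distance, the charge on C7, the charge on C6, the charge on C3 and the charge on O4, all at the transition state. For the position along the path, the transition state is central in both members.

Where does each step end? In the calculation, the reaction energy in electronic energy between the separate, relaxed molecules of the two sides at ωB97M-V/def2-TZVP//B3LYP-D3(BJ)/def2-SVP in the gas phase for the acetoxymethyl member, -14.3 kcal/mol, is lower than that for the propyl member, -11.2 kcal/mol. Finally we set the two barriers side by side once again, now at the level of the geometries: the barrier in electronic energy above the separated molecules at B3LYP-D3(BJ)/def2-SVP in the gas phase for the propyl member, 19.2 kcal/mol, is higher than that for the acetoxymethyl member, 15.7 kcal/mol.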